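`CC(=O)[C:8]#[N+:3][O-:9].CS(=O)(=O)[C:2](C)=[CH2:5]`

An acetyl group sits on C8, the carbon end of the nitrile oxide `CC(=O)[C:8]#[N+:3][O-:9]`, in which N3 carries the positive formal charge and O9 the negative one. A methyl group and a methylsulfonyl group sit on C2 of the alkene `CS(=O)(=O)[C:2](C)=[CH2:5]`, and C5, the other end of its double bond, is a methylene carbon with two hydrogens. The product is `CC(=O)[C:8]1=[N:3][O:9][C@@:2](C)(S(C)(=O)=O)[CH2:5]1`. The step drawn here, read from left to right, is a 1,3-dipolar cycloaddition of a nitrile oxide to an alkene. Two bonds form: C8-C5 joins the carbon bearing the acetyl group to the methylene end of the alkene, and O9-C2 joins the oxygen of the nitrile oxide to the substituted alkene carbon. C8-N3, drawn triple in the nitrile oxide, is drawn double in the product, and C5-C2 drops to a single bond. N3 and O9 carry no formal charge in the product, a ring of five atoms. C2 there bears four different substituents and is drawn with one defined configuration. Each barrier stands above the separated molecules; nothing was optimised in a solvent model: the gas-phase geometries are kept, and the energy in such a model is computed on them as they are; the barriers told here are electronic energies, all at B3LYP-D3(BJ)/def2-SVP. This step's barrier stands at 5.1 kcal/mol in the gas phase and at 6.7 kcal/mol in a conductor-like polarizable continuum model of acetonitrile; the shift with the change of medium is +1.6 kcal/mol. Taking the 1,540 counted steps of the class together, this change of medium moves the barrier by +1.6 kcal/mol in the median; +0.8 kcal/mol to +3.0 kcal/mol covers eight of ten steps; this step, itself counted, lies within that span. For a further step that belongs to this class, add 1.6 kcal/mol to the value in the gas phase, and the result estimates that step's barrier in the conductor-like model of acetonitrile; the margin that goes with the estimate is 1.4 kcal/mol (so far does the span reach from its median); what the margin covers is the shift's spread among the counted steps, not a model's error; more than half of the median shift is margin here (1.4 kcal/mol of 1.6 kcal/mol): the direction carries to a further step, the size much less so. Put to this step, the rule gives 5.1 kcal/mol plus 1.6 kcal/mol, or 6.7 kcal/mol: to the tenth the barrier computed in the conductor-like model of acetonitrile; without the 1.6 kcal/mol of the rule the gap is 1.6 kcal/mol.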